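What does the step `[NH:9]=[NH+:6][NH-:4].[CH2:7]=[CH2:2]>>[NH:9]1[NH:6][NH:4][CH2:2][CH2:7]1` build from its two molecules, bond by bond?

The reacting nitrogens N9 and N4 each carry one hydrogen and are both bonded to the central N6, while the reacting carbons C7 and C2 are methylene ends with two hydrogens each.

The step drawn here, read from left to right, is a 1,3-dipolar cycloaddition of an azimine to an alkene.

The left side holds two molecules. `[NH:9]=[NH+:6][NH-:4]` is an open chain of three nitrogens, with N9 doubly bonded to N6, a formal positive charge on N6 and a formal negative charge on N4. `[CH2:7]=[CH2:2]` is ethene, with C7 and C2 joined by a double bond. The right side holds one molecule, `[CH2:2]1[CH2:7][NH:9][NH:6][NH:4]1`, a saturated ring of five atoms: three nitrogens in a row and two carbons, with formal charges nowhere in it. N9-C7 is a new bond, and N4-C2 is a new bond. N9-N6 drops to a single bond, and C7-C2 drops to a single bond.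

Both levels are run on one set of geometries, from B3LYP-D3(BJ)/def2-SVP; electronic energies in the gas phase are used throughout; by reaction energy is meant the difference between the separate, relaxed molecules of the two sides. From B3LYP-D3(BJ)/def2-SVP to B3LYP-D3(BJ)/def2-TZVP this step's reaction energy goes from -34.9 kcal/mol to -29.4 kcal/mol: a shift of +5.5 kcal/mol. Within the class, over 232 counted steps, the median shift is +10.0 kcal/mol and eight of ten fall between +8.5 kcal/mol and +11.5 kcal/mol; this step, one of those counted, lies under that span. For a further step of this class, its reaction energy at B3LYP-D3(BJ)/def2-SVP plus 10.0 kcal/mol stands for the one at B3LYP-D3(BJ)/def2-TZVP, usually to within 1.5 kcal/mol (how far the span above reaches from its median); the margin tells how well the one level can stand in for the other in this class, not how accurate either is. Applied to this step, the rule turns -34.9 kcal/mol into -24.9 kcal/mol (plus 10.0 kcal/mol); the calculation at B3LYP-D3(BJ)/def2-TZVP has -29.4 kcal/mol; the difference, 4.5 kcal/mol, is outside the margin.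

How often such an estimate holds was counted on some computed cases of the class; for further cases it may hold less often.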